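`[c:7]1([cH:4]ccc[c:1]1[CH3:5])-[c:6]1[c:8]2c(nc([n:3]1)NCc1ccccc1)ccc[cH:2]2`

The core is a quinazoline, a benzene ring fused to a pyrimidine ring. On the carbon between the pyrimidine's ring nitrogens sits a benzylamino arm: a phenyl ring, a methylene and an amine nitrogen bonded to the core. At C6, meta to that arm on the pyrimidine ring, a methylphenyl ring hangs on the single bond C7-C6: `[c:7]1([cH:4]ccc[c:1]1[CH3:5])-[c:6]1[c:8]2c(nc([n:3]1)NCc1ccccc1)ccc[cH:2]2`. No bond forms or breaks: this is the passage of two linked aromatic rings through a common plane. Start and end carry one drawing, and my notes follow the atoms by their labels. The neural network potential OrbMol v2 produced structures and energies.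

First, the neighbours of the moving bond. Around C7-C6, C8 belongs to a fused ring, N3 is bare, C1 bears a methyl group and C4 bears a hydrogen. Two named hydrogens also matter here: H5 is on the methyl group, and H2 is on the benzene-ring carbon next to C8.

The drawing leaves several things open. Which edge of the methylphenyl ring passes which edge of the core? How far does the turning ring sit from the core's plane at each stage? Which contacts appear on each edge? Does C7-C6 stretch, and does the angle at C6 open? What does the passage cost?

Taking these in order: at the transition state C1 faces N3 and C4 faces C8. The twist about C7-C6 is about 65° before the turn, 10° in the transition state and about 65° after the turn. The torsion C1-C7-C6-C8 measures 168° at the saddle point. On to the contacts. Where C1 passes N3, the nearest approach is H5···N3 at 2.42 Å. On the edge where C4 faces C8, the closest contact at the saddle point is H4···H2 at 1.61 Å. Now the bond and the angle. C7-C6 is 1.49 Å before the turn, 1.51 Å at the transition state and 1.49 Å after the turn. The angle C7-C6-C8 reads 128° at the saddle, against 121° before the turn and 121° after the turn. The potential aims to copy ωB97M-V in def2-TZVPD.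

Now for the energies. Numbers mean gas-phase electronic energy, measured from the starting form, save where noted. The passage carries a 14.7 kcal/mol barrier in electronic energy and a barrier of 16.1 kcal/mol in free energy at 298 K, low modes treated after Grimme. The path was followed from a single starting conformer. The end lies at 0.0 kcal/mol in electronic energy against the start, which counts as level. In free energy at 298 K, the end minus the start is 0.2 kcal/mol. Only this passage was computed, not the one that brings C1 past C8.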